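How far along its path does the saddle point of this step lie, and where does that stand among the other steps of its class?

At the reactant end of the path, before any bond has started to change, there are two separate molecules, `C[C:9](=[O:1])[CH:6]=[C:10]=[O:5]` and `FC[C:2]#[CH:3]`. The step as a whole reads `C[C:9](=[O:1])[CH:6]=[C:10]=[O:5].FC[C:2]#[CH:3]>>C[c:9]1[o:1][c:2](CF)[cH:3][c:10](=[O:5])[cH:6]1`. The step drawn here, read from left to right, is a [4+2] cycloaddition of an alpha-oxoketene with an alkyne to a 4H-pyran-4-one.

The ketene is an open chain of atoms. Its ketene unit runs from C6 through C10 to O5, with a double bond between C6 and C10 and another between C10 and O5. C6 carries one hydrogen and is joined by a single bond to C9. C9 is a ketone carbon: it is double-bonded to O1 and carries a methyl group. The chain O1, C9, C6, C10 therefore has four atoms, with O1 at one end and C10 at the other. The alkyne offers two atoms, C2 and C3, joined by a triple bond. C2 carries a fluoromethyl group and C3 carries a hydrogen.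

The two ends of the chain must each find a partner on the alkyne. O1 goes to C2, the alkyne carbon that bears the fluoromethyl group, and O1-C2 forms. C10 goes to C3, the alkyne carbon that bears the hydrogen, and C10-C3 forms. These two new bonds close a six-membered ring of O1, C2, C3, C10, C6 and C9. No bond breaks outright in this step, and the remaining changes are changes of order. O1-C9 drops to a single bond, C9-C6 rises to a double bond, C6-C10 drops to a single bond, and C2-C3 drops to a double bond. C10-O5 is drawn as a double bond in both the ketene and the product.

In the product, O1 is the ring oxygen, flanked by C2 with its fluoromethyl group and C9 with its methyl group. C3 and C6 each keep their one hydrogen, and O5 stands on C10 outside the ring.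

A bond's progress is the share made of its change in Wiberg bond order from end to end of the path; the energies, electronic, in the gas phase, at B3LYP-D3(BJ)/def2-SVP, count from the complex of the two partners. The barrier comes to 18.6 kcal/mol, the reaction energy to -59.4 kcal/mol. The saddle point has O1-C2 at 2.22 Å (bond order 0.17) and C10-C3 at 2.05 Å (bond order 0.35). There the two forming bonds have come 24% of their way on the mean; in its class, 244 steps computed alike, the median is 24% and eight of ten lie between 15% and 27%: this step lies inside that span. These steps split at their median reaction energy, -58.4 kcal/mol: the more downhill half has its saddle points at a median of 23%, the other half at 25%: in this class the bonds have come less far at the saddle points of the more downhill steps; this step is of the more downhill half. Its class beside two others computed alike, in the order of their median reaction energies; each gives that median and the median of how far the bonds have come at the saddle points: this step's class, 244 steps: -58.4 kcal/mol, 24%; a propargyl Claisen-type [3,3]-sigmatropic rearrangement to an allene, 190 steps: -24.2 kcal/mol, 38%; a [2+2] cycloreversion of a cyclobutanone to a ketene and an alkene, 35 steps: +22.7 kcal/mol, 52%. In 0 of every 100 steps of this step's class the bond that stands in O1-C2's place is further along at the saddle point than the one in C10-C3's, in 67 the other way round; in 33 the two are level or no call can be made; in this step C10-C3 is the further along. In this step's class the bonds have come within 9 points of the class's median in eight of ten or more of the steps: so much to allow for on a next step of the class; less far the more downhill that next step is.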